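`C[CH:1]([CH:5]=O)[C:2](=O)[O:9]N`

C5-O9 forms. C1-C5 breaks. C2-O9 breaks. That is my list, and I start from it.

I look at the reactant, `C[CH:1]([CH:5]=O)[C:2](=O)[O:9]N`. C1 carries a methyl group, the formyl carbon C5 and the acyl carbon C2. C2 is bonded to O9, and O9 bears the amino group. I trace the chain: C5, C1, C2, O9. The formyl group has to leave C1 and land on O9. O9 has to leave C2.

What remains? C1 and C2 stay joined, and C1-C2 rises to a double bond. That fragment is `C[CH:1]=[C:2]=O`. The other fragment is `N[O:9][CH:5]=O`, with O9 now on C5. One molecule goes in, two come out.

I write the whole change once: `C[CH:1]([CH:5]=O)[C:2](=O)[O:9]N>>C[CH:1]=[C:2]=O.N[O:9][CH:5]=O`. At the saddle point the reacting atoms C1, C2, O9 and C5 form a ring of four atoms. I commit to that and go on.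

Now I need energies, and I fix the convention: the level is B3LYP-D3(BJ)/def2-SVP in the gas phase and the energies are given in electronic energy, unless something else is named; a barrier is counted from the minimum at the reactant end of the path. The saddle point and the minima on both sides were optimised there. Every other level is a single point on those structures.

How high is the climb at the geometry's own level? The computed answer is a barrier in electronic energy above the minimum at the reactant end of the path at B3LYP-D3(BJ)/def2-SVP in the gas phase that comes to 57.2 kcal/mol. Where does the product end lie? For the two fragments I note a 21.1 kcal/mol reaction energy in electronic energy between the minima at the two ends of the path at B3LYP-D3(BJ)/def2-SVP in the gas phase.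

Next question. How much does the number move when the level changes? I take the same functional and basis set, this time with the dispersion term left off. There the calculation finds a barrier in electronic energy above the minimum at the reactant end of the path at B3LYP/def2-SVP//B3LYP-D3(BJ)/def2-SVP in the gas phase that comes to 57.9 kcal/mol. As for the shift, set against B3LYP-D3(BJ)/def2-SVP, B3LYP/def2-SVP//B3LYP-D3(BJ)/def2-SVP moves the barrier, counted from the minimum at the reactant end of the path, by 0.7 kcal/mol, which counts as about the same, both in electronic energy in the gas phase. The product end comes with a 19.4 kcal/mol reaction energy in electronic energy between the minima at the two ends of the path at B3LYP/def2-SVP//B3LYP-D3(BJ)/def2-SVP in the gas phase.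

Then the remaining level, which changes functional and basis set alike. What does it make of the same saddle point? I get a barrier in electronic energy above the minimum at the reactant end of the path at M06-2X/def2-TZVP//B3LYP-D3(BJ)/def2-SVP in the gas phase that comes to 61.5 kcal/mol. The product end has a 21.3 kcal/mol reaction energy in electronic energy between the minima at the two ends of the path at M06-2X/def2-TZVP//B3LYP-D3(BJ)/def2-SVP in the gas phase. I close with the shift of the barrier: set against B3LYP-D3(BJ)/def2-SVP, M06-2X/def2-TZVP//B3LYP-D3(BJ)/def2-SVP raises the barrier, counted from the minimum at the reactant end of the path, by 4.3 kcal/mol, both in electronic energy in the gas phase.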